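The forecaster had the drawn structures, the list of bonds that change, the level and the medium, and it had no number from the calculation. The reaction it looked at is `O=[C:6]1[CH:7]=[C:2](Cl)[C@H:3]1c1ccco1>>O=[C:6]=[CH:7]/[C:2](Cl)=[CH:3]\c1ccco1`. As drawn, from left to right, this step is an electrocyclic ring opening of a cyclobutenone to a vinylketene.

The reactant is a four-membered ring. C6 carries the carbonyl oxygen, C2 the chlorine and C3 the furan ring. As drawn, C6-C3 breaks, C6-C7 rises to a double bond, C2-C3 rises to a double bond and C7-C2 drops to a single bond, which leaves an open chain with a ketene at one end and the furan ring at the other.

The forecaster reasoned that opening the four-membered ring should release energy. It reasoned too that a ketene should be a less stable carbonyl type than a ketone, so that the net gain should be small. The forecaster expected the furan ring on C3 to steady that carbon as the bond lengthens and so to lower the barrier. The forecaster judged that the chlorine on C2 should stay a bystander to the carbon that breaks away. The oxygen lone pairs were thought to feed the growing ketene and to make the opening easier. From these points the forecaster inferred a figure for the free energy barrier. The forecaster pictured the breaking bond stretched beyond a normal length and still partly intact, and it guessed a distance for that bond. The forecaster argued that a step near thermoneutral should have a central transition state, with the twisting and the shifting of the double bonds partway done.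

Now to the calculation. The level is ωB97M-V/def2-TZVP//B3LYP-D3(BJ)/def2-SVP in the gas phase and the energies are given in free energy (harmonic, 1 M), unless something else is named; a barrier is counted from the minimum at the reactant end of the path. The path has a single stage.

How high is the climb? The computed path has a barrier in free energy (harmonic, 1 M) above the minimum at the reactant end of the path at ωB97M-V/def2-TZVP//B3LYP-D3(BJ)/def2-SVP in the gas phase that comes to 25.3 kcal/mol. The blind forecast of 27.0 kcal/mol for the barrier in free energy (harmonic, 1 M) above the minimum at the reactant end of the path at ωB97M-V/def2-TZVP//B3LYP-D3(BJ)/def2-SVP in the gas phase lies 1.7 kcal/mol over the calculated value and counts as a hit. The balance of the whole step is a -4.1 kcal/mol reaction energy in free energy (harmonic, 1 M) between the minima at the two ends of the path at ωB97M-V/def2-TZVP//B3LYP-D3(BJ)/def2-SVP in the gas phase.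

How far is the ring bond stretched at the top? The optimised structures have C6-C3 measuring 1.59 Å at the reactant end of the path and C6-C3 measuring 2.15 Å at the transition state. The forecast of 2.15 Å for C6-C3 is exactly the calculated value and counts as a hit.

Next come the electrons. By bond order is meant the Wiberg bond order in the IAO basis, by charge the IAO charge, at B3LYP-D3(BJ)/def2-SVP. The carbonyl carbon shows a charge of 0.38 e on C6 at the reactant end of the path and a charge of 0.42 e on C6 at the transition state. The ring carbon bearing the furan shows a charge of -0.18 e on C3 at the reactant end of the path and a charge of -0.25 e on C3 at the transition state.

And how far has each bond come? The saddle point has C6-C3 with a bond order of 0.37, and C6-C3 has made 61% of its change in bond order. The other three bonds stand at C6-C7 with a bond order of 1.29, C2-C3 with a bond order of 1.23 and C7-C2 with a bond order of 1.44. The blind forecast that the transition state would be central does not hold: the transition state is late.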